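Three bonds are at stake on our board, in `CCC[C:1]1([C:8](=O)[N-:9][Cl:3])CCC1>>CCC[C:1]1([N:9]=[C:8]=O)CCC1.[Cl-:3]`: C1-N9 forms, C1-C8 breaks and N9-Cl3 breaks. The reactant holds a four-membered carbon ring with a propyl chain on it. C1 is the ring carbon that carries this chain and C8. C8 carries the oxygen and N9, and N9 carries Cl3 and the formal negative charge. On the right we find N9 on C1, and C8-N9 rises to a double bond, while the chlorine stands apart as an anion. As drawn, from left to right, this step is a Hofmann rearrangement of an N-haloamide anion to an isocyanate and a halide ion.

How high is the saddle point between these two ends? How does that number move as we change the kind of energy? And from which minimum do we count it? Before any number, we fix our terms: energies are given in electronic energy at ωB97M-V/def2-TZVP//B3LYP-D3(BJ)/ma-def2-SVP (with p functions on hydrogen) in a conductor-like polarizable continuum model of water and a barrier is counted from the reactant at its lowest located minimum, unless something else is named; the geometries were optimised in that medium too.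

We start with the bare electronic energy, where the calculation has a 20.1 kcal/mol barrier in electronic energy above the reactant at its lowest located minimum at ωB97M-V/def2-TZVP//B3LYP-D3(BJ)/ma-def2-SVP (with p functions on hydrogen) in a conductor-like polarizable continuum model of water. Zero-point energy comes next, with an 18.5 kcal/mol barrier in electronic energy with zero-point energy above the reactant at its lowest located minimum at ωB97M-V/def2-TZVP//B3LYP-D3(BJ)/ma-def2-SVP (with p functions on hydrogen) in a conductor-like polarizable continuum model of water. Enthalpy then gives an 18.8 kcal/mol barrier in enthalpy above the reactant at its lowest located minimum at ωB97M-V/def2-TZVP//B3LYP-D3(BJ)/ma-def2-SVP (with p functions on hydrogen) in a conductor-like polarizable continuum model of water.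

The free energy of activation is the difference in Gibbs free energy between the saddle point and the starting state, the quantity that enters the rate constant. Its harmonic form gives us a 17.8 kcal/mol barrier in free energy (harmonic, 1 atm) above the reactant at its lowest located minimum at ωB97M-V/def2-TZVP//B3LYP-D3(BJ)/ma-def2-SVP (with p functions on hydrogen) in a conductor-like polarizable continuum model of water. Seen as a shift, at B3LYP-D3(BJ)/ma-def2-SVP (with p functions on hydrogen) in a conductor-like polarizable continuum model of water, free energy (harmonic, 1 atm) in place of electronic energy lowers the barrier, counted from the reactant at its lowest located minimum, by 2.3 kcal/mol. With the low modes treated after Grimme, we arrive at an 18.1 kcal/mol barrier in free energy (low modes after Grimme, 1 atm) above the reactant at its lowest located minimum at ωB97M-V/def2-TZVP//B3LYP-D3(BJ)/ma-def2-SVP (with p functions on hydrogen) in a conductor-like polarizable continuum model of water.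

Last comes the standard state, where the harmonic treatment gives a 17.8 kcal/mol barrier in free energy (harmonic, 1 M) above the reactant at its lowest located minimum at ωB97M-V/def2-TZVP//B3LYP-D3(BJ)/ma-def2-SVP (with p functions on hydrogen) in a conductor-like polarizable continuum model of water. The treatment of low modes after Grimme gives an 18.1 kcal/mol barrier in free energy (low modes after Grimme, 1 M) above the reactant at its lowest located minimum at ωB97M-V/def2-TZVP//B3LYP-D3(BJ)/ma-def2-SVP (with p functions on hydrogen) in a conductor-like polarizable continuum model of water.

From where do we count? Up to now we have counted from the reactant at its lowest located minimum. The minimum at the reactant end of the path is a starting point of its own, and from there we have a 20.1 kcal/mol barrier in electronic energy above the minimum at the reactant end of the path at ωB97M-V/def2-TZVP//B3LYP-D3(BJ)/ma-def2-SVP (with p functions on hydrogen) in a conductor-like polarizable continuum model of water.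

Where does the step lead? The step has a -41.3 kcal/mol reaction energy in electronic energy between the minima at the two ends of the path at ωB97M-V/def2-TZVP//B3LYP-D3(BJ)/ma-def2-SVP (with p functions on hydrogen) in a conductor-like polarizable continuum model of water. The calculation also gives a -49.0 kcal/mol reaction energy in electronic energy between the minima at the two ends of the path at B3LYP-D3(BJ)/ma-def2-SVP (with p functions on hydrogen) in a conductor-like polarizable continuum model of water.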